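Bonds to make and break, by atom label, come straight off this drawing: `COC(=O)C[N+:2](=[CH2:7])[O-:3].FC[C:5]#[CH:1]>>COC(=O)C[N:2]1[CH2:7][C:5](CF)=[CH:1][O:3]1`. As drawn, from left to right, this step is a 1,3-dipolar cycloaddition of a nitrone to an alkyne.

Two molecules stand on the left. The nitrone is `COC(=O)C[N+:2](=[CH2:7])[O-:3]`: C7 is a methylene end, double-bonded to N2, while N2 carries the formal plus charge and O3 the formal minus charge. Also on N2 is a methylene carrying the methyl ester group. The alkyne is `FC[C:5]#[CH:1]`: C5 and C1 share the triple bond, C1 is the terminal carbon with one hydrogen, and C5 bears the fluoromethyl group.

The right side is a single neutral molecule, `COC(=O)C[N:2]1[CH2:7][C:5](CF)=[CH:1][O:3]1`, with a ring of five atoms: N2, C7, C5, C1 and O3. C7-C5 forms, joining the methylene end of the nitrone to the alkyne carbon that bears the fluoromethyl group. O3-C1 forms, joining the negatively charged oxygen to the terminal carbon. C7-N2 drops to a single bond. C5-C1, triple in the alkyne, is a double bond in the product. No pair of bonded atoms comes apart completely, as drawn: the two new bonds are paid for by lost multiple-bond character in C7-N2 and C5-C1. The formal charges on N2 and O3 are gone on the right.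

A single level serves throughout, B3LYP-D3(BJ)/def2-SVP in the gas phase, for geometries and harmonic frequencies too; both reaction energies are differences between the separate, relaxed molecules of the two sides, product side less reactant side; in this class two molecules become one; 298.15 K, every species an ideal gas at 1 atm. The correction of this step is +19.2 kcal/mol: its reaction energy is -56.4 kcal/mol in electronic energy and -37.2 kcal/mol in free energy. By itself the entropy term is +15.8 kcal/mol: of two molecules' translation and rotation only one molecule's is left in the product; beside the entropy term stands +3.4 kcal/mol of zero-point energy and thermal enthalpy. Over 22,021 computed steps of every class in which two molecules become one (up to 28 non-hydrogen atoms), the median of the corrections is +18.1 kcal/mol and four in five fall between +16.1 kcal/mol and +19.7 kcal/mol; for a similar step of a class not counted here: add 18.1 kcal/mol to its electronic reaction energy; margin 2.0 kcal/mol. The margin is too narrow for some kinds of joining, though, whose correction is only about 15 kcal/mol. Set apart as this class, 422 counted steps show a median correction of +16.9 kcal/mol, with +15.4 kcal/mol to +18.3 kcal/mol for four in five; this step's own correction lies over that range. The finer rule puts the reaction energy in free energy of a further step of the class at its electronic reaction energy plus 16.9 kcal/mol, margin 1.5 kcal/mol (how far that range reaches from its median); it is the correction's spread that the margin measures: how accurate the reaction energy is at this level is another matter. The coarser rule, worked on this step, gives -38.3 kcal/mol where the calculation has -37.2 kcal/mol: 1.1 kcal/mol apart, inside the coarser rule's margin of 2.0 kcal/mol. By the class's rule the estimate is -56.4 kcal/mol plus 16.9 kcal/mol, or -39.5 kcal/mol: a gap of 2.3 kcal/mol to the computed -37.2 kcal/mol, outside that rule's margin of 1.5 kcal/mol; the nearer estimate is the coarser one.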